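A: On seeing `O=CN1C[CH:9]([OH:5])[CH2:8]1` beside `O=CN(C[CH:9]=[O:5])[CH3:8]`, the forecaster thought of a ring opening joined to a hydrogen shift. The forecaster pictured the four atoms O5, C9, C8 and H5 acting in a single four-centre event.

B: The drawn structures say this much. In the reactant, C9 and C8 are neighbours in a four-membered ring that holds the nitrogen, and C9 carries the hydroxyl group. C9-C8 breaks, O5-H5 breaks, and C8-H5 forms. In the product C8 is a methyl carbon on nitrogen and C9 is an aldehyde carbon. What did the forecaster weigh for the height of the barrier?

A: Two things, one against the other. The forecaster reasoned that opening the small ring and making a carbonyl group would put the product below the reactant, and that a share of this gain would be felt at the saddle point. Against that, the forecaster argued that a hydrogen bridging O5 and C8 in so tight a ring would be badly bonded. It reasoned further that negative charge building on C8 would get weak support from a nitrogen whose lone pair was thought to be tied up in the formyl group. On balance the forecaster expected a high barrier.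

B: And the geometry?

A: The forecaster expected C9-C8 to be stretched a long distance, since it thought that the carbonyl at C9 and the charge at C8 should develop before the hydroxyl hydrogen would be acidic enough to shift. It expected O5-H5 to be stretched as well, with the hydrogen expected nearer to oxygen than to carbon. With one bond judged far gone and the other moderately so, the forecaster concluded that the transition state would be central.

B: Then whose numbers are we about to quote?

A: That comes next, in full.

The data set of Grambow, Pattanaik and Green reports no path followed down from this saddle point; it checked that the motion of the imaginary mode fits the bonds that change. The saddle point and the energies at ωB97X-D3/def2-TZVP are the set's: electronic energies in the gas phase, each side as the set optimised it. Ours, at B3LYP-D3(BJ)/def2-SVP on the set's geometries, are the bond orders (Wiberg, IAO basis), the IAO charges and any energy named at that level.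

B: Geometry before energy, please.

A: The reactant has an O5-H5 distance of 0.96 Å in the reactant and a C9-C8 distance of 1.55 Å. For the saddle point the calculation gives 1.43 Å for C8-H5 and 1.32 Å for O5-H5 and 1.90 Å for C9-C8 at the transition state.

B: How do the bond orders divide the change among the three bonds?

A: On the hydroxyl bond: O5-H5 stands at 72% of its change in bond order. On the ring bond and the new bond to hydrogen: C9-C8 stands at 52% of its change in bond order, and C8-H5 stands at 25% of its change in bond order. By this measure, the forecaster's guess that C9-C8 would be further gone than O5-H5 does not hold. As an average, the three forming and breaking bonds have made 50% of their change in bond order on average.

B: The forecaster spoke of charge on C8. What do the charges say?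

A: The calculation gives -0.16 e on C8 in the reactant, and then -0.31 e on C8 at the transition state.

B: Now the energies.

A: The calculation gives a barrier above the reactant that comes to 79.7 kcal/mol. Beside it stands a reaction energy that comes to -12.1 kcal/mol. For the way back it gives a reverse barrier above the product that comes to 91.8 kcal/mol.

B: Item by item, then. The hydroxyl bond?

A: On that length: the blind forecast of 1.30 Å for O5-H5 at the transition state came out 0.02 Å too short, which counts as a hit.

B: The ring bond?

A: On C9-C8: the forecast of 2.05 Å for C9-C8 came out 0.15 Å too long, which counts as a hit.

B: The position of the saddle point?

A: On that: the blind forecast that the transition state would be central holds: the transition state is central.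

B: And the height?

A: On the barrier: the blind forecast of 52.0 kcal/mol for the barrier came out 27.7 kcal/mol too low.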